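Two reactions are under discussion: `N#[C:6][CH2:2][C:7](N)(N)[NH2:9]>>N[C:7](N)=[CH2:2].N#[C:6][NH2:9]`, the first reaction, and `CC1O[C:12]1(/[O+:4]=[C-:11]\C)[CH2:10]C>>CC1O[C:12]12[C:11](C)([CH2:10]C)[O:4]2`, the second reaction. They share no molecule.

The first reaction starts from a single molecule, `N#[C:6][CH2:2][C:7](N)(N)[NH2:9]`. It is a nitrile. The cyano carbon C6 is bonded to the methylene carbon C2, and C2 is bonded to C7, a saturated carbon that carries three amino groups. One of these three is labelled, N9. The other two amino groups take no part in the bonds that change and are carried through unaltered. Four bonds are involved. The bond C2-C6 breaks, and with it the cyano group leaves the carbon chain. The bond C7-N9 breaks, and one amino group leaves C7. The bond N9-C6 forms and joins the two departing groups to each other. C7-C2, drawn single in the reactant, rises to a double bond. These four bonds link C6, C2, C7 and N9 in a closed sequence, and at the transition state the reacting atoms form a ring of four atoms. What is present at the end is `N[C:7](N)=[CH2:2]`, an alkene in which C7 keeps two amino groups and C2 is the methylene end, and `N#[C:6][NH2:9]`, cyanamide, in which the amino nitrogen N9 sits on the cyano carbon C6. An amino group and a cyano group, placed on neighbouring carbons at the start, leave as one molecule. The carbon-nitrogen triple bond is drawn the same on both sides. How high is the barrier to this exchange, and what does each kind of energy make of it?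

All barriers here stand at ωB97M-V/def2-TZVP on geometries from B3LYP-D3(BJ)/def2-SVP in the gas phase; each barrier is counted from the minimum at the reactant end of the path. Temperature 298.15 K; zero-point and thermal terms from the frequencies at B3LYP-D3(BJ)/def2-SVP. From electronic energy to free energy, the first reaction's barrier in kcal/mol reads 64.4, 62.4 (zero-point energy added), 62.1 (enthalpy), 62.6 (free energy, harmonic, 1 atm), 62.7 (free energy, low modes after Grimme, 1 M).

The second reaction likewise starts from one molecule, `CC1O[C:12]1(/[O+:4]=[C-:11]\C)[CH2:10]C`. It holds an epoxide, a three-membered ring of one oxygen and two carbons. One ring carbon bears a methyl group; the other is C12. C12 carries two other substituents: an ethyl group attached through its methylene C10, and the oxygen O4. O4 is drawn with a positive formal charge and a double bond to C11. C11 is drawn with a negative formal charge and bears a methyl group. The bond C12-C10 breaks and the bond C11-C10 forms: the ethyl group moves from C12 to C11. The bond C12-C11 forms, and C11-O4 drops to a single bond. C12, C11 and O4 then make up a second epoxide. At the transition state three of the four labelled atoms form a ring, and a bond that changes lies outside it. The product `CC1O[C:12]12[C:11](C)([CH2:10]C)[O:4]2` is a spiro compound: two epoxides share C12, the formal charges are gone, and C11 now bears the ethyl group, a methyl group, O4 and C12.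

From electronic energy to free energy, the second reaction's barrier in kcal/mol reads 59.7, 58.1 (zero-point energy added), 57.8 (enthalpy), 59.0 (free energy, harmonic, 1 atm), 58.6 (free energy, low modes after Grimme, 1 M). What does the change of standard state do to these numbers? Moving the standard state from 1 atm to 1 M leaves both free-energy barriers as they are: in each reaction one species goes in and one saddle point comes out.

Set side by side, the first reaction turns one molecule into two, the second reaction one into one; in neither is a hydrogen among the atoms whose bonds form or break. As drawn, the two reactions differ in much else. The labelled atoms of the first reaction are carbon and nitrogen, those of the second carbon and oxygen. The first reaction starts from an open chain drawn without formal charges, and neither of its products holds a ring. The second reaction starts from a ring compound with a drawn pair of charges and ends with two rings and no drawn charge. In the first reaction two bonds break and one forms; in the second reaction two form and one breaks. In each, one other bond changes its drawn order, from single to double in the first reaction and from double to single in the second. The two are alike in that a group bound to carbon changes its place of attachment: the cyano group passes from carbon to nitrogen, the ethyl group from one carbon to another.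

What does zero-point energy do to each barrier? In the calculation, zero-point energy shifts the first reaction's barrier by -2.0 kcal/mol and the second's by -1.6 kcal/mol: the two steps are about the same. The next step to ask about is that from enthalpy to free energy. Here from enthalpy to free energy (harmonic, 1 atm) the first reaction's barrier shifts by +0.5 kcal/mol and the second's by +1.2 kcal/mol: the two steps are about the same. How do the two zero-point steps stand among other computed reactions of their own kind? -2.0 kcal/mol is the first reaction's zero-point step; the 1,588 computed reactions in which one molecule ends as more have a median of -4.2 kcal/mol, with the first tenth at -6.1 kcal/mol and the last at -2.3 kcal/mol: it lies above the last. Among the 5,363 computed reactions in which one molecule stays one the zero-point step has a median of -2.2 kcal/mol and its first and last tenth at -3.9 kcal/mol and -0.9 kcal/mol: the second reaction's, -1.6 kcal/mol, lies between these two tenths. As to the two barriers against each other, counted as the first reaction's barrier less the second's, the gap is +4.7 kcal/mol in electronic energy and +4.1 kcal/mol in free energy (low modes after Grimme, 1 M): it has moved by less than 1.0 kcal/mol. Is there a regularity among pairs of this sort? Over the computed pairs, in 66 of 100 pairs of this kind the zero-point step is the lower for the reaction whose molecule ends as more; in this pair the two steps are about the same.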